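Bonds to make, bonds to break: in `C[S:2]C(F)(F)F.N#Cc1ccc([C:9](=[O:1])[O:4][OH:8])cc1>>C[S@:2](C(F)(F)F)=[O:8].N#Cc1ccc([C:9]([OH:1])=[O:4])cc1` you have S2-O8 and H8-O1 to make, O8-H8 and O8-O4 to break. As drawn, from left to right, this step is an oxidation of a sulfide or thiophene at sulfur by a peracid.

What are the two molecules? The sulfide `C[S:2]C(F)(F)F` is small: its sulfur, S2, carries a methyl group and a trifluoromethyl group, and it has two carbon neighbours and no oxygen. The peracid `N#Cc1ccc([C:9](=[O:1])[O:4][OH:8])cc1` is a benzene ring with two groups opposite each other, a cyano group on one side and the peracid group on the other. Walk along that group from the ring. C9 is bonded to the ring, and it carries a double bond to O1 and a single bond to O4. O4 is joined to O8 by a single bond, and O8 bears H8.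

Which oxygen does S2 receive? It receives O8, the end oxygen of that chain. S2-O8 forms, and O8-O4 breaks. What becomes of H8? O8-H8 breaks, and H8-O1 forms, which places the hydrogen on the oxygen that was double-bonded to C9. And what about C9 itself? C9-O1 drops to a single bond, and O4-C9 rises to a double bond. You can leave the cyano group, the ring, the methyl group and the trifluoromethyl group alone, as none of their bonds changes in this step.

On the right you have two products. One is `C[S@@:2](=[O:8])C(F)(F)F`, drawn with a defined configuration at S2. The other is the carboxylic acid `N#Cc1ccc(C(=O)O)cc1`, which keeps the ring and its cyano group.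

On geometries from B3LYP-D3(BJ)/def2-SVP throughout: electronic energies in the gas phase, with barriers from the separated molecules. Between B3LYP-D3(BJ)/def2-SVP and ωB97M-V/def2-TZVP this step's barrier moves by +9.9 kcal/mol: from 10.2 kcal/mol to 20.1 kcal/mol. Of its class 68 steps are computed alike: for them that move has a median of +10.6 kcal/mol, and eight of ten lie between +9.8 kcal/mol and +12.3 kcal/mol: this step lies inside that span. A next step of this class computed alike: its barrier at B3LYP-D3(BJ)/def2-SVP plus the class's median, give or take 1.7 kcal/mol, is what to expect at ωB97M-V/def2-TZVP: it held in eight of ten or more of these steps. For this step too the sum came within the allowance: 20.8 kcal/mol, 0.7 kcal/mol from its barrier at ωB97M-V/def2-TZVP; with nothing added the two barriers lie 9.9 kcal/mol apart; this step is one of the 68 steps counted.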